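Bonds to make and break, read off `C[C:1](/[CH:7]=[C:8](/c1ccco1)[CH:9]=[CH2:6])=[C:3]=O>>C[C:1]1=[CH:7][C:8](c2ccco2)=[CH:9][CH2:6][C:3]1=O`: C3-C6 forms, and no bond breaks outright. As drawn, from left to right, this step is a six-electron ring closure of a dienylketene to a cyclohexa-2,4-dienone. The reactant is a ketene: C3 is double-bonded to oxygen and to C1. C1 carries a methyl group and is singly bonded to C7. C7 bears one hydrogen and is double-bonded to C8. C8 holds a furyl group, joined through the furan carbon next to the ring oxygen, and is singly bonded to C9. C9 bears one hydrogen and is double-bonded to the methylene end, C6. C3-C1 drops to a single bond, C1-C7 rises to a double bond, C7-C8 drops to a single bond, C8-C9 rises to a double bond, and C9-C6 drops to a single bond. New in the product `C[C:1]1=[CH:7][C:8](c2ccco2)=[CH:9][CH2:6][C:3]1=O` is a six-membered carbocycle of C1, C7, C8, C9, C6 and C3: C3 is now a ring ketone carbon, and C6 a ring methylene. Gas phase, electronic energies, barriers from the minimum at the reactant end of the path; the geometries come from B3LYP-D3(BJ)/def2-SVP. Between B3LYP-D3(BJ)/def2-SVP and ωB97M-V/def2-TZVP this step's barrier moves by +3.6 kcal/mol: from 6.5 kcal/mol to 10.1 kcal/mol. Among the 62 steps of its class computed alike the median move is +3.7 kcal/mol; between +3.3 kcal/mol and +3.9 kcal/mol lie eight of ten: this step lies inside that span. For a next step computed alike expect the barrier at ωB97M-V/def2-TZVP within 0.4 kcal/mol of its barrier at B3LYP-D3(BJ)/def2-SVP plus the class's median: in the class itself that held for eight of ten or more of the steps. This step's own barriers, 6.5 kcal/mol at B3LYP-D3(BJ)/def2-SVP and 10.1 kcal/mol at ωB97M-V/def2-TZVP, differ by 3.6 kcal/mol; adding the median gives 10.2 kcal/mol and leaves 0.1 kcal/mol: within the allowance. None of the 62 steps counted is this step.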